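In `CS[CH:3]=[CH2:8]` a methylthio group sits on C3, the inner carbon of the vinyl unit, and its neighbour C8 is a terminal methylene carbon bearing hydrogens alone. In `[CH:9]#[N+:7][CH2-:2]` three heavy atoms stand in a chain: C9 carries one hydrogen and is triply bonded to N7, N7 carries the formal positive charge, and C2, a methylene end, carries the formal negative charge. Neither C9 nor C2 bears any group other than hydrogen, so the sulfur group is the only substituent beside the reacting atoms in the pair. The reaction as drawn is `[CH:9]#[N+:7][CH2-:2].CS[CH:3]=[CH2:8]>>CS[C@H:3]1[CH:9]=[N:7][CH2:2][CH2:8]1`. Both ends of the chain find a partner on the vinyl unit: C9 is joined to C3, the carbon with the sulfur group, and C2 is joined to C8, the methylene end. Thus two bonds form, C9-C3 and C2-C8, and C3-C8 drops to a single bond. The product is a five-membered ring: going round it, C3 is joined to C9, C9 to N7, N7 to C2, C2 to C8 and C8 back to C3. The carbon-nitrogen triple bond of the chain is drawn double in the product, and the product carries no formal charges. C3 now bears hydrogen, sulfur, C9 and C8, four different substituents, and it is drawn with one defined configuration. No atom is lost: every atom of both reactants stands in the ring or on it. How high is the barrier to this ring?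

Energies are electronic, at B3LYP-D3(BJ)/def2-SVP; the barrier is counted from the complex of the two partners; each number in a solvent rests on single points at the gas-phase geometries and is set against the gas phase; 0.5 kcal/mol or less counts as about the same. For this step the calculation gives a barrier of 12.4 kcal/mol in the gas phase. For acetonitrile, the conductor-like model raises the barrier by 0.9 kcal/mol; SMD raises it by 0.5 kcal/mol: the second counts as about the same as in the gas phase. For toluene, the conductor-like model raises the barrier by 0.5 kcal/mol; SMD lowers it by 0.1 kcal/mol: both count as about the same as in the gas phase. Acetonitrile and toluene leave the barrier about where the other does, 0.4 kcal/mol apart, both in the conductor-like model. By charge is meant the IAO charge. The labelled atoms are C9, N7 and C2 of the chain and C3 and C8 of the vinyl unit: C9-C3 and C2-C8 form at them, and C3-C8 drops to a single bond. Signs aside, the labelled atoms bear 0.12 e less charge at the transition state than at the reactant end of the path. Of every 100 steps computed alike whose labelled atoms bear over 0.10 e less charge, signs aside, at the transition state, acetonitrile in the conductor-like model lowers the barrier in 31, leaves it about the same in 36 and raises it in 33: this step is one of the 33 with the higher barrier; in SMD acetonitrile leaves this step's barrier about the same.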